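`C[Se@@:6](=[O:5])[CH2:8][CH2:1]c1cccc(C(F)(F)F)c1`

What is the barrier of the step below, and what does each number quoted for it mean?

Se6 carries a methyl group, the oxygen O5 and the methylene carbon C8. Next to C8 stands the methylene carbon C1, which bears H1 and an aryl ring. That ring has a trifluoromethyl group meta to the chain. The step is `C[Se@@:6](=[O:5])[CH2:8][CH2:1]c1cccc(C(F)(F)F)c1>>C[Se:6][OH:5].FC(F)(F)c1cccc([CH:1]=[CH2:8])c1`. As drawn, from left to right, this step is a selenoxide syn elimination. The H1-O5 bond forms, while the H1-C1 and C8-Se6 bonds break, Se6-O5 drops to a single bond, and C1-C8 rises to a double bond.

From these structures, the aryl ring on C1 would be expected to conjugate with the developing double bond and stabilise the saddle point. The forecaster reasoned that O5 would act as a fairly strong internal base. The forecaster judged C8-Se6 to be a weak bond. The meta trifluoromethyl group should have a slight effect on the barrier, since it would not conjugate with the forming double bond. For the overall energy, the forecaster reasoned that losing H1-C1 and C8-Se6 would be repaid by H1-O5 and the new pi bond in C1-C8. The forecaster expected a net release of energy, helped by the conjugated alkene and the strong H1-O5 bond.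

Energies are given in electronic energy at ωB97M-V/def2-TZVP//B3LYP-D3(BJ)/def2-SVP in the gas phase and a barrier is counted from the minimum at the reactant end of the path, unless something else is named. Every barrier quoted below belongs to one and the same saddle point, and the kind of energy is what changes from one to the next. For the bare electronic energy, the calculation finds a 24.5 kcal/mol barrier in electronic energy above the minimum at the reactant end of the path at ωB97M-V/def2-TZVP//B3LYP-D3(BJ)/def2-SVP in the gas phase. The blind forecast of 20.0 kcal/mol for the barrier in electronic energy above the minimum at the reactant end of the path at ωB97M-V/def2-TZVP//B3LYP-D3(BJ)/def2-SVP in the gas phase turned out 4.5 kcal/mol too low.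

The zero-point term comes first, with a 20.7 kcal/mol barrier in electronic energy with zero-point energy above the minimum at the reactant end of the path at ωB97M-V/def2-TZVP//B3LYP-D3(BJ)/def2-SVP in the gas phase. Enthalpy gives a 20.6 kcal/mol barrier in enthalpy above the minimum at the reactant end of the path at ωB97M-V/def2-TZVP//B3LYP-D3(BJ)/def2-SVP in the gas phase.

The free energy of activation is the difference in Gibbs free energy between the saddle point and the reactant minimum, the quantity that a rate expression takes as its exponent. Its harmonic form comes to a 20.6 kcal/mol barrier in free energy (harmonic, 1 atm) above the minimum at the reactant end of the path at ωB97M-V/def2-TZVP//B3LYP-D3(BJ)/def2-SVP in the gas phase. The treatment of the low modes then gives a 20.7 kcal/mol barrier in free energy (low modes after Grimme, 1 atm) above the minimum at the reactant end of the path at ωB97M-V/def2-TZVP//B3LYP-D3(BJ)/def2-SVP in the gas phase. The standard state comes next, with a 20.6 kcal/mol barrier in free energy (harmonic, 1 M) above the minimum at the reactant end of the path at ωB97M-V/def2-TZVP//B3LYP-D3(BJ)/def2-SVP in the gas phase and a 20.7 kcal/mol barrier in free energy (low modes after Grimme, 1 M) above the minimum at the reactant end of the path at ωB97M-V/def2-TZVP//B3LYP-D3(BJ)/def2-SVP in the gas phase.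

The step has a reaction energy of -3.3 kcal/mol in electronic energy between the minima at the two ends of the path at ωB97M-V/def2-TZVP//B3LYP-D3(BJ)/def2-SVP in the gas phase. The blind forecast of -4.0 kcal/mol for the reaction energy in electronic energy between the minima at the two ends of the path at ωB97M-V/def2-TZVP//B3LYP-D3(BJ)/def2-SVP in the gas phase turned out 0.7 kcal/mol too low, which counts as a hit. Its counterpart is a reaction energy of -6.1 kcal/mol in electronic energy between the minima at the two ends of the path at B3LYP-D3(BJ)/def2-SVP in the gas phase.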